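Exam question: follow the step `C[C:8]1=[C:3](Br)[C@H:5]2[O:1][C:6](=O)[C@:9]1(F)[CH:10]=[CH:7]2>>O=[C:6]=[O:1].C[c:8]1[c:9](F)[cH:10][cH:7][cH:5][c:3]1Br` from its reactant end to its product end, and say how high its barrier stands.

C9 carries the fluorine and is bonded to C6, the carbonyl carbon of the lactone bridge, as well as to C8 and C10. C8 bears the methyl group, and its doubly bonded neighbour C3 bears the bromine. C5 carries one hydrogen and the bridge oxygen O1, and it is bonded to C3 and C7. C7 and C10 are joined by the second ring double bond. The two bonds that break are C9-C6 and C5-O1. C6 and O1 leave as carbon dioxide, and the ring carbons with their methyl, fluorine and bromine substituents make up the benzene ring of `Cc1c(F)cccc1Br`. The step drawn here, read from left to right, is a retro-Diels-Alder loss of carbon dioxide from the bicyclic adduct of a 2-pyrone and an alkyne.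

From the structures one would expect a single continuous stage with no intermediate. The forecaster reasoned that the gain on the product side should be large, so the transition state should come early. Stretching C5-O1 would place positive character on C5 and negative character on the lactone oxygen, which the forecaster judged a comfortable separation. Stretching C9-C6 would instead put negative character on the carboxyl carbon, and the forecaster thought that poorly stabilized. The forecaster concluded that C5-O1 should change before C9-C6. The forecaster also reasoned that the oxygen lone pairs should assist the leading bond, and that the gain on the product side should ease the barrier.

Now for the path. Energies are given in electronic energy at B3LYP-D3(BJ)/def2-SVP in the gas phase, unless something else is named, and a barrier is counted from the minimum at the reactant end of the path. The charges are IAO charges and the bond orders are of Wiberg's kind, in the IAO basis. The bonds to watch are C9-C6 and C5-O1: 27% into the stretch of the path in which the bonds change, the electronic energy at B3LYP-D3(BJ)/def2-SVP in the gas phase stands at 13.1 kcal/mol above the minimum at the reactant end of the path; C9-C6 is 1.71 Å long (bond order 0.69), C5-O1 is 1.83 Å long (0.57).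

Where does the transition state lie? The transition state lies at 35% of the stretch of the path in which the bonds change. C5-O1 is further along than C9-C6 at the transition state. On its position, the blind forecast that the transition state would be early holds: the two breaking bonds have made 39% of their change in bond order at the transition state, on average: by that measure (under 40% early, over 60% late) it is early; where it lies on the way, in per cent of the stretch, is another measure.

Do the two breaking bonds change together or one after the other? The blind forecast that C5-O1 would change before C9-C6 along the path has the numbers leaning in its favour: they put C5-O1 ahead, though not by enough on every measure for a firm call. C5-O1 is half changed at 36% of the stretch of the path in which the bonds change, and C9-C6 is half changed at 49% of that stretch. As for the shape of the path, the blind forecast that the path would run in one stage holds: along the path the bonds change in one stage.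

How high is the barrier? The calculation puts the climb at an 18.9 kcal/mol barrier in electronic energy above the minimum at the reactant end of the path at ωB97M-V/def2-TZVP//B3LYP-D3(BJ)/def2-SVP in the gas phase. On the path itself the climb comes out as a 14.2 kcal/mol barrier in electronic energy above the minimum at the reactant end of the path at B3LYP-D3(BJ)/def2-SVP in the gas phase. The blind forecast of 28.0 kcal/mol for the barrier in electronic energy above the minimum at the reactant end of the path at B3LYP-D3(BJ)/def2-SVP in the gas phase was 13.8 kcal/mol too high.

Beyond the saddle point, C9-C6 and C5-O1 remain the bonds to read: 98% into the stretch of the path in which the bonds change, the electronic energy at B3LYP-D3(BJ)/def2-SVP in the gas phase stands at 25.8 kcal/mol below the minimum at the reactant end of the path; C9-C6 is 2.37 Å long (bond order 0.07), C5-O1 is 2.35 Å long (0.02). The point at 98% of that stretch is not the path's end: its energy stands 29.0 kcal/mol above the minimum at the product end of the path. The calculation gives a reaction energy in electronic energy between the minima at the two ends of the path at B3LYP-D3(BJ)/def2-SVP in the gas phase that comes to -54.8 kcal/mol.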